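`C=C[C:8]#[N+:4][O-:9].CC(C)(C)[C:6]#[CH:7]`

C8 of the nitrile oxide `C=C[C:8]#[N+:4][O-:9]` carries a vinyl group and is bonded to N4, which bears O9. The partner in every member is a terminal alkyne: C7 bears hydrogen and C6 bears the group that varies. With the tert-butyl group on C6, that alkyne is `C#CC(C)(C)C`, and the whole reaction is drawn as `C=C[C:8]#[N+:4][O-:9].CC(C)(C)[C:6]#[CH:7]>>C=C[c:8]1[n:4][o:9][cH:7][c:6]1C(C)(C)C`. Two bonds form, C8-C6 and O9-C7, and the reacting atoms form a ring of five atoms at the transition state. Each varied group ends on the ring atom next to C8, which keeps its vinyl group. C7 keeps its hydrogen and is joined to O9.

The members sort by the atom that joins the group to C6. That atom is carbon in the tert-butyl member and in the methoxymethyl member, whose alkyne is `C#CCOC`. The tert-butyl group has three methyl groups on that carbon, whereas the methoxymethyl group has a methylene with an oxygen behind it. That atom is oxygen in the methoxy member, `C#COC`, and boron in the dimethoxyboryl member, `C#CB(OC)OC`.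

From the structures one would expect two influences on the barrier: how well the group would polarize the alkyne, with C6 as the electron-rich end for C8 and C7 as the electron-poor end for O9, and how hard it would collide with the vinyl group on C8. The forecaster reasoned that the empty orbital on boron would produce just this polarization and that the dimethoxyboryl member would have the lowest barrier. The forecaster judged that the methoxymethyl group would have only a weak polarizing effect and that this member would take second place. The forecaster argued that the tert-butyl group would collide with the vinyl group and that its barrier would stand above the methoxymethyl case. The forecaster expected that the lone pair of the methoxy oxygen would reverse the polarization and that this mismatch would cost the most of all.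

The level is ωB97M-V/def2-TZVP//B3LYP-D3(BJ)/def2-SVP in the gas phase, the energies are given in electronic energy and a barrier is counted from the separated molecules, unless something else is named. As to the sequence of the four computed barriers, the blind forecast that the barriers would rise in the order the dimethoxyboryl member, the methoxymethyl member, the tert-butyl member and the methoxy member does not hold: in rising order of the barrier in electronic energy above the separated molecules at ωB97M-V/def2-TZVP//B3LYP-D3(BJ)/def2-SVP in the gas phase: the dimethoxyboryl member, 12.8 kcal/mol; the methoxymethyl member, 14.2 kcal/mol; the methoxy member, 16.0 kcal/mol; the tert-butyl member, 19.5 kcal/mol. Across the members the calculation gives a range of 6.7 kcal/mol between the lowest and the highest value of the barrier in electronic energy above the separated molecules at ωB97M-V/def2-TZVP//B3LYP-D3(BJ)/def2-SVP in the gas phase in the series. The geometry calculation alone yields a range of 6.3 kcal/mol between the lowest and the highest value of the barrier in electronic energy above the separated molecules at B3LYP-D3(BJ)/def2-SVP in the gas phase in the series.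

Does the reaction energy go along with the barrier here? In the calculation, in rising order of the reaction energy in electronic energy between the separate, relaxed molecules of the two sides at ωB97M-V/def2-TZVP//B3LYP-D3(BJ)/def2-SVP in the gas phase: the methoxy member, -87.7 kcal/mol; the methoxymethyl member, -84.9 kcal/mol; the tert-butyl member, -80.3 kcal/mol, and the dimethoxyboryl member, -79.6 kcal/mol, about the same. Among the four members, in three of the five pairs that differ in both, the lower barrier in electronic energy above the separated molecules at ωB97M-V/def2-TZVP//B3LYP-D3(BJ)/def2-SVP in the gas phase goes with the higher reaction energy between the separate, relaxed molecules of the two sides, in the other two with the lower: the two do not go one way together; in one further pair the barrier differs though the reaction energy does not. Attention now turns to the transition states. The charges are IAO charges and the bond orders are of Wiberg's kind, in the IAO basis, at B3LYP-D3(BJ)/def2-SVP. Across the series, the transition state is early in all four members. The two forming bonds have made 21% of their change in bond order on average at the transition state of the tert-butyl member, and the two forming bonds have made 21% of their change in bond order on average at the transition state of the dimethoxyboryl member. The two forming bonds have made 20% of their change in bond order on average at the transition state of the methoxymethyl member, and the two forming bonds have made 20% of their change in bond order on average at the transition state of the methoxy member. C8-C6 and O9-C7 are about equally far along at the transition state of the tert-butyl member, and C8-C6 and O9-C7 are about equally far along at the transition state of the dimethoxyboryl member. Likewise, C8-C6 and O9-C7 are about equally far along at the transition state of the methoxymethyl member. The optimised structures have a synchronicity of 0.95 at the transition state of the tert-butyl member and a synchronicity of 0.92 at the transition state of the methoxymethyl member. The remaining two have a synchronicity of 0.87 at the transition state of the methoxy member and a synchronicity of 0.96 at the transition state of the dimethoxyboryl member.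

Now the charges on the two alkyne carbons. At the carbon that carries the group, in rising order of the charge on C6 at the transition state: the dimethoxyboryl member, -0.20 e; the methoxymethyl member, -0.10 e; the tert-butyl member, -0.07 e; the methoxy member, 0.11 e. Among the four members, in five of the six pairs that differ in both, the lower barrier in electronic energy above the separated molecules at ωB97M-V/def2-TZVP//B3LYP-D3(BJ)/def2-SVP in the gas phase goes with the more negative charge on C6 at the transition state, in the other one with the more positive. The terminal carbon is next. There, in rising order of the charge on C7 at the transition state: the methoxy member, -0.28 e; the tert-butyl member, -0.19 e, and the methoxymethyl member, -0.17 e, about the same; the dimethoxyboryl member, -0.14 e. Among the four members, in four of the five pairs that differ in both, the lower barrier in electronic energy above the separated molecules at ωB97M-V/def2-TZVP//B3LYP-D3(BJ)/def2-SVP in the gas phase goes with the less negative charge on C7 at the transition state, in the other one with the more negative; in one further pair the barrier differs though that charge does not.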